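Let us start with the bonds that have to be broken and made, and you name them by their atom labels from this drawing: `CC(C)[C@]1(C)C[C@@H:2]2[CH:8]=[N:6][C@H:3]1[N:7]=[N:9]2>>CC(C)[C@]1(C)C[CH:2]=[CH:8][N:6]=[CH:3]1.[N:9]#[N:7]`. The step drawn here, read from left to right, is a retro-Diels-Alder loss of dinitrogen from the bicyclic adduct of an azine and an alkene. What stands on the left? One molecule, with C2 and C3 as its two bridgeheads. Three bridges join them: C8 and N6, linked by a double bond; N7 and N9, also linked by a double bond; and a pair of carbons, one a methylene group bonded to C2, the other bearing a methyl and an isopropyl group and bonded to C3. Each bridgehead also carries one hydrogen. What stands on the right? Two molecules: a six-membered ring holding one nitrogen atom and two double bonds, and dinitrogen. Which bonds are gone? C2-N9 breaks, and N7-C3 breaks. Which bonds are new? No bond joins two atoms that were apart on the left. What becomes of the bonds that remain between the labelled atoms? C2-C8 rises to a double bond, C3-N6 rises to a double bond, N6-C8 drops to a single bond, and N9-N7 rises to a triple bond. Both levels are run on one set of geometries, from B3LYP-D3(BJ)/def2-SVP; the energies are electronic, in the gas phase; reaction energies are differences between the separate, relaxed molecules of the two sides. This step's reaction energy reads -35.6 kcal/mol at B3LYP/def2-SVP and -30.0 kcal/mol at B3LYP-D3(BJ)/def2-SVP, a shift of +5.6 kcal/mol. Among the 538 steps counted for this class, the median shift is +5.4 kcal/mol and eight of ten fall between +4.8 kcal/mol and +5.9 kcal/mol; this step, one of those counted, lies inside that span. For a further step of this class, the class's rule gives that step's reaction energy at B3LYP-D3(BJ)/def2-SVP as the one at B3LYP/def2-SVP plus 5.4 kcal/mol, usually to within 0.6 kcal/mol, as far as that span reaches from the median; what the margin covers is the shift's spread among the counted steps, not the error of either level. This step by the rule: -35.6 kcal/mol plus 5.4 kcal/mol comes to -30.2 kcal/mol, where B3LYP-D3(BJ)/def2-SVP gives -30.0 kcal/mol; the difference, 0.2 kcal/mol, is inside the margin.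

How often such an estimate holds was counted on some computed cases of the class; for further cases it may hold less often.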